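What becomes of the ring in this sultine when it gives up sulfur dioxide?

The ring in which the bonds change is the six-membered ring of the reactant, drawn here with the whole reaction: `O=C(C(F)(F)F)[C@@H:4]1[CH:3]=[CH:6][CH2:7][O:1][S@:5]1=O>>O=C(C(F)(F)F)/[CH:4]=[CH:3]\[CH:6]=[CH2:7].O=[S:5]=[O:1]`. The step drawn here, read from left to right, is a retro-hetero-Diels-Alder loss of sulfur dioxide from a sultine to a diene.

Read the ring round once. C4 is bonded to C3, C3 carries a double bond to C6, C6 is bonded to the methylene carbon C7, C7 to O1, O1 to the sulfur S5, and S5 back to C4. S5 also carries an oxygen outside the ring, drawn doubly bonded. C4 carries one hydrogen and a trifluoroacetyl group, a carbonyl carbon with a trifluoromethyl group on it. C4 and S5 are both drawn as stereocentres.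

Two ring bonds break: C4-S5 and C7-O1. In the diene `[CH2:7]=[CH:6]/[CH:3]=[CH:4]\C(=O)C(F)(F)F`, C4-C3 rises to a double bond, C6-C7 rises to a double bond, and C3-C6 drops to a single bond. C4 now bears one hydrogen and the trifluoroacetyl group, with that group drawn cis to C6, and C7 is a terminal methylene carbon. In `O=[S:5]=[O:1]`, O1-S5 rises to a double bond, and S5 bears just its two oxygens.

Both barriers count from the reactant at its lowest located minimum, at B3LYP-D3(BJ)/def2-SVP in the gas phase, with geometries and harmonic frequencies of that level; in this class one molecule passes through the saddle point. The path computed for this step runs through the endo saddle point. No vibration is ever at rest; what all of them keep at absolute zero is the zero-point energy, and its change enters the barrier. With zero-point energy the barrier of this step reads 14.9 kcal/mol, in electronic energy 16.3 kcal/mol: they differ by the correction, -1.4 kcal/mol. 324 of this class's steps give a median correction of -1.7 kcal/mol; their middle four fifths span -1.9 kcal/mol to -1.5 kcal/mol; the step told here lies over that range. Taking 1.7 kcal/mol off the electronic barrier of each of these steps gave the one with zero-point energy to within 0.2 kcal/mol in at least four cases in five: the margin to keep. On this step the rule predicts 14.6 kcal/mol, the calculation finds 14.9 kcal/mol, 0.3 kcal/mol away, outside the margin.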